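`N#C[C:5]1=[C:9](c2ccc(Cl)cc2)[C@H:2]2O[C@@H:6]1[CH:4]=[CH:8]2`

The bonds to account for are C2-C8 and C6-C4, both broken in `N#C[C:5]1=[C:9](c2ccc(Cl)cc2)[C@H:2]2O[C@@H:6]1[CH:4]=[CH:8]2>>N#C[c:5]1[c:9](-c2ccc(Cl)cc2)[cH:2]o[cH:6]1.[CH:8]#[CH:4]`. The step drawn here, read from left to right, is a retro-Diels-Alder loss of an alkyne from a 7-oxanorbornadiene to a furan. The reactant is a bicycle: a six-membered carbocycle spanned by one oxygen bridge. Its two bridgehead carbons, C2 and C6, each carry one hydrogen and are each bonded to the bridging oxygen. Two carbon links run between these bridgeheads. One link is C9 and C5, joined by a drawn double bond; C9 is attached to C2 and C5 to C6. The other link is C8 and C4, also joined by a drawn double bond; C8 is attached to C2 and C4 to C6. C5 bears the cyano group, C9 bears a para-chlorophenyl group, and C4 and C8 each bear one hydrogen. Two molecules stand on the product side. One is the substituted furan `N#C[c:5]1[cH:6]o[cH:2][c:9]1-c1ccc(Cl)cc1`, a five-membered ring of one oxygen and four carbons, in which C2 and C6 are the carbons bonded to oxygen. The other is the alkyne `[CH:8]#[CH:4]`, built from C4 and C8. Every pair of atoms bonded in the products is already bonded in the reactant, and the new bonding lies in bond order alone. C4-C8 rises to a triple bond. In one alternating drawing of the furan ring, C2-C9 and C5-C6 rise to double bonds, and C9-C5 drops to a single bond. The energies are electronic, in the gas phase; by reaction energy is meant the difference between the separate, relaxed molecules of the two sides; the geometries come from B3LYP-D3(BJ)/def2-SVP and stay the same at both levels. This step's reaction energy is 13.9 kcal/mol at B3LYP/def2-SVP and 19.8 kcal/mol at B3LYP-D3(BJ)/def2-SVP: a shift of +5.9 kcal/mol. Over 242 counted steps of this class, the median shift is +7.0 kcal/mol and eight of ten fall between +5.5 kcal/mol and +10.2 kcal/mol; this step is among those counted and lies inside that span. For a further step of this class, add 7.0 kcal/mol to the value at B3LYP/def2-SVP, and the result estimates its reaction energy at B3LYP-D3(BJ)/def2-SVP, usually to within 3.2 kcal/mol, that span's farthest reach from its median; it is the shift's spread that the margin measures: how near either level comes to the true value is another matter. Applied to this step, the rule turns 13.9 kcal/mol into 20.9 kcal/mol (plus 7.0 kcal/mol); the value computed at B3LYP-D3(BJ)/def2-SVP is 19.8 kcal/mol, 1.1 kcal/mol away, inside the margin.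

How often such an estimate holds was counted on some computed cases of the class; for further cases it may hold less often.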